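A forecaster saw the two structures, the bonds that change, the level of theory, the medium and what was asked, and it saw no number of the calculation. The reaction as drawn is `[N-:5]=[N+:4]=[O:9].C/[CH:6]=[CH:7]/C1OCCO1>>C[C@@H:6]1[N:5]=[N:4][O:9][C@H:7]1C1OCCO1`. As drawn, from left to right, this step is a 1,3-dipolar cycloaddition of nitrous oxide to an alkene. Partner A is `[N-:5]=[N+:4]=[O:9]`, which bears N4, N5 and O9, and partner B is `C/[CH:6]=[CH:7]/C1OCCO1`, which bears C6 and C7. In partner A, N4 stands in the middle of the chain, with N5 at one end and O9 at the other. As drawn, N5 bears the negative formal charge and N4 the positive one. In partner B, C6 and C7 share the double bond. C6 carries a methyl group, and C7 carries a five-membered ring with two oxygen atoms. The bonds O9-C7 and N5-C6 form, and the product holds a five-membered ring made of C6, N5, N4, O9 and C7. O9-N4 drops to a single bond, and C7-C6 drops to a single bond.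

The forecaster reasoned that nitrous oxide was a poor dipole. It reasoned that the frontier orbitals of this dipole were low in energy and poorly matched to an ordinary alkene. The forecaster concluded that the barrier above the complex of the two partners should stand above those of livelier dipoles. The alkene was thought to be only modestly polarized. The forecaster reasoned that the methyl group on C6 would donate weakly, and that the electrophilic end N5 should bond at C6 preferentially, but that preference is probably mistaken, as a donor on C6 tends to make C7 the more nucleophilic carbon. The forecaster judged that the dioxolane ring on C7 would offer no conjugation, and that it would slow the approach of O9. It expected N5-C6 to be the shorter of the two forming bonds at the transition state, and it expected O9-C7 to be the longer one. The forecaster assumed that the step would be weakly exothermic at best, and that a dipole this unreactive would need a transition state well along the path. It pictured a bent dipole and pyramidal alkene carbons at that point. It concluded that the transition state would be central.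

The calculation locates a saddle point with a single imaginary frequency of 444i cm-1, and the path runs in one stage. The oxygen end of the dipole reaches the alkene with O9-C7 measuring 2.08 Å at the transition state. The forecast of 2.30 Å for O9-C7 came out 0.22 Å too long. The nitrogen end reaches the alkene with N5-C6 measuring 2.01 Å. The forecast of 2.02 Å for N5-C6 came out 0.01 Å too long, which counts as a hit. The finished ring has O9-C7 measuring 1.43 Å at the product end of the path and N5-C6 measuring 1.48 Å.

Bonding at the saddle point needs a definition: by bond order is meant the Wiberg bond order in the IAO basis, by charge the IAO charge, at B3LYP-D3(BJ)/def2-SVP. The new contacts appear as O9-C7 with a bond order of 0.33 at the transition state and N5-C6 with a bond order of 0.43. Within the partners, the structure has O9-N4 with a bond order of 1.39, C7-C6 with a bond order of 1.46 and N5-N4 with a bond order of 2.09. O9-C7 stands at 35% of its change in bond order, and N5-C6 stands at 44% of its change in bond order. The two forming bonds have made 40% of their change in bond order on average. The blind forecast that the transition state would be central does not hold: the saddle point is early.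

Electrons also pass between the molecules: partner B has given up 0.16 e of charge at the transition state, and partner A has taken up 0.16 e of charge at the transition state. Of the two orbital pairings, the gap from the HOMO of partner A to the LUMO of partner B at B3LYP-D3(BJ)/def2-SVP, 9.7 eV, is larger than the gap from the HOMO of partner B to the LUMO of partner A at B3LYP-D3(BJ)/def2-SVP, 6.4 eV.

The energy of the step comes next. The setting, unless another is named: electronic energy, ωB97M-V/def2-TZVP//B3LYP-D3(BJ)/def2-SVP, the gas phase, with a barrier measured from the complex of the two partners. Reshaping each molecule for the saddle point has a price: the electronic distortion energy of partner A at B3LYP-D3(BJ)/def2-SVP in the gas phase, 34.4 kcal/mol, is larger than that of partner B, 10.4 kcal/mol. Against this stands an electronic interaction energy of -21.4 kcal/mol between the two distorted partners at the transition state at B3LYP-D3(BJ)/def2-SVP in the gas phase. The 34.4 kcal/mol of electronic energy to distort partner A, the 10.4 kcal/mol of electronic energy to distort partner B and the electronic interaction energy of -21.4 kcal/mol between them add up to the barrier of 23.4 kcal/mol in electronic energy above the separated molecules at B3LYP-D3(BJ)/def2-SVP in the gas phase. The whole path comes to a reaction energy of -11.7 kcal/mol at ωB97M-V/def2-TZVP//B3LYP-D3(BJ)/def2-SVP in the gas phase, in electronic energy, between the minima at the two ends of the path. For the climb itself, the calculation gives a barrier of 31.9 kcal/mol at ωB97M-V/def2-TZVP//B3LYP-D3(BJ)/def2-SVP in the gas phase, in electronic energy, above the complex of the two partners. The blind forecast of 30.0 kcal/mol for the barrier in electronic energy above the complex of the two partners at ωB97M-V/def2-TZVP//B3LYP-D3(BJ)/def2-SVP in the gas phase came out 1.9 kcal/mol too low, which counts as a hit.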